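`CC(=O)[N-:5][N+:7](C)=[CH2:2].c1coc(C[C:6]#[CH:4])n1>>CC(=O)[N:5]1[N:7](C)[CH2:2][CH:4]=[C:6]1Cc1ncco1`

`CC(=O)[N-:5][N+:7](C)=[CH2:2].COCC[C:6]#[CH:4]>>COCC[C:6]1=[CH:4][CH2:2][N:7](C)[N:5]1C(C)=O`

Each of the two reactions drawn here, read from left to right, is a 1,3-dipolar cycloaddition of an azomethine imine to an alkyne.

One swap separates the two: the oxazol-2-yl member has an oxazol-2-yl ring on the methylene of its alkyne, and the methoxymethyl member has a methoxymethyl group on that methylene. The oxazole ring is attached through the carbon between its oxygen and its nitrogen. Everything else is shared. The azomethine imine has a methylene end, C2, double-bonded to N7. N7 carries a methyl group and the formal plus charge, and it is bonded to N5, which carries an acetyl group and the formal minus charge. Both alkynes are terminal: C4 bears the hydrogen and C6 bears the substituted chain. Two bonds form, C2-C4 and N5-C6, and no bond breaks. C2-N7 drops to a single bond, and C4-C6 goes from triple to double. Now the position of the swap: the methylene sits next to C6, an atom that takes a new bond, and the changed group is attached to that methylene. It stands on no reacting atom, but on a neighbour of one. Each product is a neutral five-membered ring containing two adjacent nitrogen atoms and one carbon-carbon double bond. Going round it: N5 with the acetyl group, N7 with its methyl group, the ring methylene C2, C4 with its hydrogen, and C6 with the chain, closing back onto N5.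

The barriers are given in electronic energy, all of them at B3LYP-D3(BJ)/def2-SVP; both members' barriers are counted from the separated molecules; two barriers that lie 1.0 kcal/mol or less apart count as too close to call; no structure is optimised anew in the solvent model: the geometries are the gas-phase ones.

For the oxazol-2-yl member the barrier in the gas phase is 3.9 kcal/mol, for the methoxymethyl member it is 9.7 kcal/mol; the oxazol-2-yl member's is the lower by 5.8 kcal/mol.

In a conductor-like polarizable continuum model of acetonitrile the calculation gives 6.9 kcal/mol for the oxazol-2-yl member and 11.4 kcal/mol for the methoxymethyl member, a gap of 4.5 kcal/mol with the oxazol-2-yl member as the lower.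

The barriers move by +3.0 kcal/mol for the oxazol-2-yl member and by +1.7 kcal/mol for the methoxymethyl member between the gas phase and the conductor-like model of acetonitrile; the methoxymethyl member's barrier less the oxazol-2-yl member's makes a gap of +5.8 kcal/mol before the change and of +4.5 kcal/mol after, a move of 1.3 kcal/mol.

Among 150 counted pairs that 171 reactions of the class form, a single barrier moves by a median of 3.3 kcal/mol, the gap of a pair by a median of 0.6 kcal/mol, signs left aside; eight of ten gaps stay within 1.2 kcal/mol; where the gap is called in the gas phase, in 104 pairs, the order holds in the conductor-like model of acetonitrile in 83, turns in none and is too close to call in 21; the class's count takes in this pair too.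

Turning to a further pair of the class, the gap in the conductor-like model of acetonitrile is estimated as the gap in the gas phase, plus or minus 1.2 kcal/mol in eight cases of ten; a barrier by itself moves by 3.3 kcal/mol in the median, at least twice as far as a gap (0.6 kcal/mol); these numbers are on the change of medium alone, not on how true the continuum model is.

This pair's gap moves by 1.3 kcal/mol, beyond the allowance of 1.2 kcal/mol; the oxazol-2-yl member has the lower barrier in the gas phase and in the conductor-like model of acetonitrile alike: the order holds.

How often such an estimate holds was counted on some computed cases of the class; for further cases it may hold less often.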